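How high is the barrier to carrying the two rings of this molecule past each other?

An exam answer begins with the drawing. `Fc1c[c:1]([F:6])[c:2](-[c:9]2[c:5]([Cl:7])nc3ncnn3[c:8]2[NH:4]C2CCCC2)[c:3]([F:10])c1` The moving part is the bond C2-C9, which joins a trifluorinated phenyl ring to a fused triazolopyrimidine, and the amino nitrogen on that heterocycle carries H4 and a cyclopentyl ring.

The motion is the passage of two joined aromatic rings through one plane. The atoms flanking the bond come next in the answer. Around C2-C9, C3 bears a fluorine, C1 bears a fluorine, C8 bears a nitrogen substituent and C5 bears a chlorine. Going through the plane brings C1 past C8 and C3 past C5. The neural network potential OrbMol v2 gave energies and geometries.

The forecaster judged that the rings would rest far out of one plane, with weak conjugation between them and repulsion between the halogen lone pairs. A full right angle seemed out of reach, as the amino hydrogen could lean toward F6 and tilt the rings a little. In the flat form, the forecaster saw F10 forced against Cl7 as the worst contact, with F6 pressed against the amino nitrogen. Much relief seemed available, since the central bond could stretch, both rings could bow and the outer angles could splay open. The amino group could also pivot to turn that contact into a mild attraction, while the cyclopentyl group mattered only as a buttress on the nitrogen. The small fluorines made this passage seem far softer than that of a biaryl with large groups on every side, yet a double clash still looked costly. The forecaster then committed to a figure for the opening twist and a figure for the barrier.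

Barriers count from the starting minimum, as gas-phase electronic energy. The calculation yields a barrier of 36.7 kcal/mol. One starting conformer stands behind the barrier. The guess for the barrier, 19.0 kcal/mol, lay 17.7 kcal/mol too low. The end minus the start is 0.2 kcal/mol, too little to call one the lower.

The path itself completes the answer. The angle between the two ring planes moves from about 80° through 6° at the top to about 80°. The forecast of 70° for the twist at the start was about 10° too narrow. The torsion angle C1-C2-C9-C5 measures 173° at the top. Where C1 passes C8, the nearest approach is F6···H4 at 2.19 Å. Where C3 passes C5, the nearest approach is F10···Cl7 at 2.63 Å. One ring is symmetric about the axis in the drawing, so a turn in the opposite sense brings equivalent atoms together; it was not computed. The frame of the molecule supplies the last figures. At the top C2-C9 stands at 1.49 Å; it is 1.48 Å at the outset and 1.48 Å at the finish. At the top the angle C3-C2-C9 comes to 125°; it is 122° at the outset and 122° at the finish. The potential approximates ωB97M-V in def2-TZVPD.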